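The ylide `C/[N+:4]([CH2-:9])=[CH:7]/[C:5](C)=O` carries an acetyl group on C7 and a methyl group on N4, and its other carbon end, C9, is a methylene end. The alkyne `C1COC([C:6]#[CH:3])O1` has a hydrogen on C3 and, on C6, a five-membered ring with two oxygen atoms. The reaction as drawn is `C/[N+:4]([CH2-:9])=[CH:7]/[C:5](C)=O.C1COC([C:6]#[CH:3])O1>>C[N:4]1[CH2:9][CH:3]=[C:6](C2OCCO2)[C@@H:7]1[C:5](C)=O`. The step drawn here, read from left to right, is a 1,3-dipolar cycloaddition of an azomethine ylide to an alkyne. Two bonds form, C7-C6 and C9-C3, so a five-membered ring closes through N4, C9, C3, C6 and C7. The acetyl group stays on C7, and the ring with the two oxygen atoms stays on C6. C6-C3, triple as drawn in the alkyne, is double as drawn in the product, and N4-C7, double as drawn in the ylide, becomes single.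

The saddle point and the minima on both sides were optimised at B3LYP-D3(BJ)/def2-SVP, and every other level here is a single point on those geometries. In the transition state, the acetyl carbonyl group is s-cis to the reacting N4-C7 double bond. How high is the barrier of this step, and how far does the number differ from one level to the next?

The level is B3LYP-D3(BJ)/def2-SVP in the gas phase, the energies are given in electronic energy and a barrier is counted from the complex of the two partners, unless something else is named. The calculation gives an 8.5 kcal/mol barrier at B3LYP-D3(BJ)/def2-SVP in the gas phase, in electronic energy, above the complex of the two partners. The next single point yields a 9.6 kcal/mol barrier at B3LYP-D3(BJ)/def2-TZVP//B3LYP-D3(BJ)/def2-SVP in the gas phase, in electronic energy, above the complex of the two partners. A second functional on the first basis set brings a 6.9 kcal/mol barrier at PBE0-D3(BJ)/def2-SVP//B3LYP-D3(BJ)/def2-SVP in the gas phase, in electronic energy, above the complex of the two partners. With a third functional on a basis set of its own, the saddle point has an 8.2 kcal/mol barrier at M06-2X/6-31G(d)//B3LYP-D3(BJ)/def2-SVP in the gas phase, in electronic energy, above the complex of the two partners. The fourth functional, the final level of the series, delivers an 11.2 kcal/mol barrier at ωB97X-D/def2-TZVP//B3LYP-D3(BJ)/def2-SVP in the gas phase, in electronic energy, above the complex of the two partners.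

At the other end of the path stands the product `CC(=O)[C@H]1C(C2OCCO2)=CCN1C`. What does the closing of its ring come to at each level? The starting point is a reaction energy of -61.0 kcal/mol at B3LYP-D3(BJ)/def2-SVP in the gas phase, in electronic energy, between the minima at the two ends of the path. The next single point assigns the step a reaction energy of -55.4 kcal/mol at B3LYP-D3(BJ)/def2-TZVP//B3LYP-D3(BJ)/def2-SVP in the gas phase, in electronic energy, between the minima at the two ends of the path. The second functional comes with a reaction energy of -71.6 kcal/mol at PBE0-D3(BJ)/def2-SVP//B3LYP-D3(BJ)/def2-SVP in the gas phase, in electronic energy, between the minima at the two ends of the path. The third yields a reaction energy of -67.6 kcal/mol at M06-2X/6-31G(d)//B3LYP-D3(BJ)/def2-SVP in the gas phase, in electronic energy, between the minima at the two ends of the path. The fourth gives the step a reaction energy of -64.9 kcal/mol at ωB97X-D/def2-TZVP//B3LYP-D3(BJ)/def2-SVP in the gas phase, in electronic energy, between the minima at the two ends of the path.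

How large is each shift of the barrier, taken against the level of the geometry? For the change of basis set, set against B3LYP-D3(BJ)/def2-SVP, B3LYP-D3(BJ)/def2-TZVP//B3LYP-D3(BJ)/def2-SVP raises the barrier, counted from the complex of the two partners, by 1.1 kcal/mol; both barriers are in electronic energy in the gas phase. For the second functional, set against B3LYP-D3(BJ)/def2-SVP, PBE0-D3(BJ)/def2-SVP//B3LYP-D3(BJ)/def2-SVP lowers the barrier, counted from the complex of the two partners, by 1.6 kcal/mol; both barriers are in electronic energy in the gas phase. For the third, set against B3LYP-D3(BJ)/def2-SVP, M06-2X/6-31G(d)//B3LYP-D3(BJ)/def2-SVP moves the barrier, counted from the complex of the two partners, by 0.3 kcal/mol: the two values count as about the same; both barriers are in electronic energy in the gas phase. For the fourth, set against B3LYP-D3(BJ)/def2-SVP, ωB97X-D/def2-TZVP//B3LYP-D3(BJ)/def2-SVP raises the barrier, counted from the complex of the two partners, by 2.7 kcal/mol; both barriers are in electronic energy in the gas phase.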